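In `CC(C)(C)O[C@@:4]1(C)[C:1](C)=[CH:2][C:9]1=O>>CC(C)(C)O/[C:4](C)=[C:1](/C)[CH:2]=[C:9]=O` one bond has to break, C9-C4, and none is drawn as forming. The ring of the reactant has four atoms as drawn. Its carbonyl carbon C9 is tied to C4, which bears a methyl group and the tert-butoxy group. C1 bears the other methyl group, and C2 bears a hydrogen. With C9-C4 broken, the four carbons form an open chain, and C9 keeps its oxygen at the end of it. In the drawing of the product, C1-C4 rises to a double bond, C9-C2 rises to a double bond, and C2-C1 drops to a single bond.

As drawn, from left to right, this step is an electrocyclic ring opening of a cyclobutenone to a vinylketene.

How high is the saddle point between these two minima, and what does the word barrier refer to when several kinds of energy stand side by side? Does one number serve, or several? What follows is electronic energy at ωB97M-V/def2-TZVP on geometries from B3LYP-D3(BJ)/def2-SVP in the gas phase wherever nothing else is named, with each barrier counted from the reactant at its lowest located minimum. On that footing the saddle point of this step stands at a barrier of 37.4 kcal/mol above the reactant at its lowest located minimum, in electronic energy at ωB97M-V/def2-TZVP//B3LYP-D3(BJ)/def2-SVP in the gas phase.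

What becomes of that figure when the vibrations of the molecule enter? With zero-point energy counted, the step shows a barrier of 35.1 kcal/mol above the reactant at its lowest located minimum, in electronic energy with zero-point energy at ωB97M-V/def2-TZVP//B3LYP-D3(BJ)/def2-SVP in the gas phase.

And when the thermal terms enter as well? As enthalpy, the step carries a barrier of 35.4 kcal/mol above the reactant at its lowest located minimum, in enthalpy at ωB97M-V/def2-TZVP//B3LYP-D3(BJ)/def2-SVP in the gas phase.

What does the free energy say? Its value for activation is the gap between the saddle point and the reactant that transition-state theory ties to the rate constant of a step. For this saddle point the calculation arrives at a barrier of 34.4 kcal/mol above the reactant at its lowest located minimum, in free energy (harmonic, 1 atm) at ωB97M-V/def2-TZVP//B3LYP-D3(BJ)/def2-SVP in the gas phase.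

Does the treatment of the low vibrational modes change this? Handled after Grimme, this saddle point stands at a barrier of 34.8 kcal/mol above the reactant at its lowest located minimum, in free energy (low modes after Grimme, 1 atm) at ωB97M-V/def2-TZVP//B3LYP-D3(BJ)/def2-SVP in the gas phase.

What of the standard state? Under the other standard state, the harmonic treatment gives a barrier of 34.4 kcal/mol above the reactant at its lowest located minimum, in free energy (harmonic, 1 M) at ωB97M-V/def2-TZVP//B3LYP-D3(BJ)/def2-SVP in the gas phase. The treatment after Grimme then gives a barrier of 34.8 kcal/mol above the reactant at its lowest located minimum, in free energy (low modes after Grimme, 1 M) at ωB97M-V/def2-TZVP//B3LYP-D3(BJ)/def2-SVP in the gas phase.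

Where does the step lead? The step shows a reaction energy between the minima at the two ends of the path, in electronic energy at ωB97M-V/def2-TZVP//B3LYP-D3(BJ)/def2-SVP in the gas phase that comes to -6.2 kcal/mol. The path has a reaction energy between the minima at the two ends of the path, in electronic energy at B3LYP-D3(BJ)/def2-SVP in the gas phase that comes to -10.2 kcal/mol.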